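Start with what the two paths share, because here it is nearly everything. You have the same two molecules at the start of both: the diene `C[Si](C)(C)O[C:4]([CH:3]=[CH2:2])=[CH2:1]` and its partner `[CH2:8]=[S:7]`. Look at the diene. C1 and C2 are its two methylene ends, C4 carries the silyloxy group, and C3 carries only a hydrogen. Now look at the partner: one carbon, C8, doubly bonded to one sulfur, S7. Each path forms two new bonds, one from each end of the diene to one end of the partner. Whichever way this goes, the product is a six-membered ring holding one sulfur. C3-C4 rises to a double bond. C2-C3 and C4-C1 each drop to a single bond, and C8-S7 drops to a single bond too.

Where, then, is the fork? It comes down to one question: which end of the diene takes the sulfur? On the path named sulfur near inner substituent, the reaction is `C[Si](C)(C)O[C:4]([CH:3]=[CH2:2])=[CH2:1].[CH2:8]=[S:7]>>C[Si](C)(C)O[C:4]1=[CH:3][CH2:2][CH2:8][S:7][CH2:1]1`. Here C2-C8 forms and C1-S7 forms, and S7 ends up one ring atom away from C4. On the path named sulfur far from inner substituent, the reaction is `C[Si](C)(C)O[C:4]([CH:3]=[CH2:2])=[CH2:1].[CH2:8]=[S:7]>>C[Si](C)(C)O[C:4]1=[CH:3][CH2:2][S:7][CH2:8][CH2:1]1`. Here C1-C8 forms and C2-S7 forms, and S7 ends up on the end of the diene that is attached to C3.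

That leaves you three questions. How far has each new bond come at each transition state? How high is each barrier? And can the calculation tell the two paths apart?

You need a measure for the first question: the bond orders are of Wiberg's kind, in the IAO basis, at B3LYP-D3(BJ)/def2-SVP. Take the near path now. The optimised structure has 2.30 Å for C2-C8 and 2.57 Å for C1-S7 at the transition state of the sulfur near inner substituent path. C2-C8 has covered 28% of the way to its product bond order, and C1-S7 has covered 25% of the way to its product bond order.

Turn to the other path and ask the same thing. Here the calculation has 2.28 Å for C1-C8 and 2.75 Å for C2-S7 at the transition state of the sulfur far from inner substituent path. C1-C8 has covered 28% of the way to its product bond order, and C2-S7 has covered 17% of the way to its product bond order.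

What about the barriers? Both are counted from the same pair of starting molecules. For the energies, unless the sentence names something else, read every energy as electronic energy at ωB97M-V/def2-TZVP on geometries from B3LYP-D3(BJ)/def2-SVP in the gas phase and every barrier as measured from the separated molecules. The barrier in electronic energy above the separated molecules at ωB97M-V/def2-TZVP//B3LYP-D3(BJ)/def2-SVP in the gas phase on the sulfur far from inner substituent path, 6.0 kcal/mol, and that on the sulfur near inner substituent path, 6.3 kcal/mol, are about the same. Put as a single gap, the barrier in electronic energy above the separated molecules at ωB97M-V/def2-TZVP//B3LYP-D3(BJ)/def2-SVP in the gas phase of the sulfur near inner substituent path and that of the sulfur far from inner substituent path lie 0.3 kcal/mol apart, which counts as about the same.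

What can you say of the two paths from that gap? The sulfur far from inner substituent path and the sulfur near inner substituent path lie too close to name a winner.

Now set the two transition states side by side. Where do they stand on their paths? The transition state is early in both paths. And how are the two new bonds balanced on the near path? At the transition state of the sulfur near inner substituent path, C2-C8 and C1-S7 are about equally far along.

What about the two ring products? The reaction energy in electronic energy between the separate, relaxed molecules of the two sides at ωB97M-V/def2-TZVP//B3LYP-D3(BJ)/def2-SVP in the gas phase on the sulfur far from inner substituent path, -48.2 kcal/mol, and that on the sulfur near inner substituent path, -47.5 kcal/mol, are about the same.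

Last, read both barriers again at the level of the geometries: the barrier in electronic energy above the separated molecules at B3LYP-D3(BJ)/def2-SVP in the gas phase on the sulfur far from inner substituent path, -1.5 kcal/mol, and that on the sulfur near inner substituent path, -1.1 kcal/mol, are about the same.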